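What has to happen to the bonds in `c1coc(/[CH:6]=[CH:7]/[CH2:4][B:8]2OCCO2)c1>>c1coc([C@H:6]([CH:7]=[CH2:4])[B:8]2OCCO2)c1`, and what sits at each atom that takes part?

B8-C6 has to be made and B8-C4 has to be broken. As drawn, from left to right, this step is a 1,3-borotropic shift of an allylboron compound.

Take the left-hand molecule from one end to the other. A furan ring, five-membered with one oxygen, is attached through the carbon next to that oxygen to C6. C6 carries one hydrogen and is doubly bonded to C7, which also carries one hydrogen. The furan ring and C4 stand on opposite sides of that double bond, as the drawing has it. C4 is a methylene carbon, bonded to C7 on one side and to the boron atom B8 on the other. The boron has three bonds: one to carbon and two to oxygen. Those two oxygens are linked by a two-carbon bridge, so the boron, both oxygens and both bridge carbons make a five-membered ring.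

The carbon chain changes as well. C4-C7 rises to a double bond, and C7-C6 drops to a single bond.

New in the right-hand molecule are a vinyl group and a stereocentre. C7 and C4 make up the vinyl group, with C4 as a methylene end that bears two hydrogens and no boron. C6 now bears the furan ring, B8, C7 and its one hydrogen, and it is drawn as one of its two mirror forms.

The furan ring and the boron's five-membered ring stand unchanged. Each hydrogen stays on its carbon, the boron again has three bonds, and neither side carries a formal charge. One molecule stands on each side of the arrow, and the two are isomers.

B3LYP-D3(BJ)/def2-SVP for energies, geometries and harmonic frequencies alike, an ideal gas at 298.15 K and 1 atm; in this class one molecule passes through the saddle point, and barriers count from the reactant at its lowest located minimum. Added here are the changes in zero-point energy and thermal enthalpy and the entropy term, which is minus the temperature times the change in entropy. This reaction's barrier: 43.6 kcal/mol in electronic energy, 45.3 kcal/mol in free energy; the correction is +1.7 kcal/mol. The entropy term alone comes to +3.5 kcal/mol: a single molecule keeps its translation and nearly all its rotation on the way to the saddle point. Over 131 counted reactions of the class: a median of +2.8 kcal/mol, +1.4 kcal/mol to +4.1 kcal/mol for four in five; here it lies inside that range. A margin of 1.4 kcal/mol around the electronic barrier plus 2.8 kcal/mol took in at least four in five of these reactions: keep it for a further reaction. Here: 46.4 kcal/mol by the sum, 45.3 kcal/mol by the calculation: 1.1 kcal/mol apart, inside the margin.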